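What the forecaster could see in this case was structural: the two molecules, the bonds that change, the level of theory and the medium. It saw no number of the calculation, so every energy and every distance at the saddle point lay out of its view.

The step as drawn is `C[S@@:2](=O)[O:1][CH2:5][C:8](C(F)(F)F)=[CH2:7]>>C[S@:2](=O)([CH2:7][C:8](C(F)(F)F)=[CH2:5])=[O:1]`. As drawn, from left to right, this step is a [2,3] rearrangement of an allyl sulfinate to an allyl sulfone. On the left, S2 carries a methyl group and a terminal oxygen and is joined through O1 to the methylene carbon C5. C5 is bonded to C8, which bears the trifluoromethyl group and is double-bonded to the methylene end C7. On the right, S2 is bonded to C7 and carries O1 and the other oxygen as double bonds, and C5 is now the methylene end. C7-S2 forms and C5-O1 breaks, C7-C8 drops to a single bond, and C8-C5 and O1-S2 each rise to a double bond. The reacting atoms O1, S2, C7, C8 and C5 make up a ring of five atoms at the transition state.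

The forecaster reasoned that the sulfur would act as a soft, polarizable nucleophile and that the new C7-S2 bond should still be long at the transition state. It expected the departing C5-O1 bond to be appreciably stretched at the same point. The forecaster argued that the trifluoromethyl group on C8 would raise the barrier somewhat. It reasoned that no solvent would be present to stabilize the polarized cyclic array. The forecaster reasoned that a large driving force toward the sulfone would make the step strongly exothermic. It concluded that the transition state should be central.

The calculation takes up these questions one at a time, and energy comes first. Barriers are counted from the minimum at the reactant end of the path; unless something else is named they are given in free energy (low modes after Grimme, 1 atm), in the gas phase, at ωB97M-V/def2-TZVP//B3LYP-D3(BJ)/def2-SVP. The calculation gives a barrier of 33.5 kcal/mol in free energy (low modes after Grimme, 1 atm) above the minimum at the reactant end of the path at ωB97M-V/def2-TZVP//B3LYP-D3(BJ)/def2-SVP in the gas phase. The blind forecast of 30.0 kcal/mol for the barrier in free energy (low modes after Grimme, 1 atm) above the minimum at the reactant end of the path at ωB97M-V/def2-TZVP//B3LYP-D3(BJ)/def2-SVP in the gas phase was 3.5 kcal/mol too low. The step as a whole comes to a -10.9 kcal/mol reaction energy in free energy (low modes after Grimme, 1 atm) between the minima at the two ends of the path at ωB97M-V/def2-TZVP//B3LYP-D3(BJ)/def2-SVP in the gas phase.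

The saddle point on this path has a single imaginary frequency of 373i cm-1. Of the stretching of the two forming and breaking bonds in the imaginary mode, C5-O1 makes up 84%.

The geometry comes next, starting with the bond that forms. The optimised structures give a C7-S2 distance of 1.83 Å at the product end of the path and a C7-S2 distance of 2.44 Å at the transition state. The forecast of 2.48 Å for C7-S2 was 0.04 Å too long, which counts as a hit. The breaking bond starts from a C5-O1 distance of 1.42 Å at the reactant end of the path and reaches a C5-O1 distance of 1.96 Å at the transition state. The forecast of 2.12 Å for C5-O1 was 0.16 Å too long.

The electronic description of the saddle point remains. The bond orders are of Wiberg's kind, in the IAO basis and the charges are IAO charges, at B3LYP-D3(BJ)/def2-SVP. The charges begin with -0.57 e on O1 at the reactant end of the path, set against -0.73 e on O1 at the transition state. For the sulfur the pair is 1.23 e on S2 at the reactant end of the path and 1.47 e on S2 at the transition state. The forming and breaking bonds carry a C7-S2 bond order of 0.29 and a C5-O1 bond order of 0.43. Within the ring there are also a C8-C5 bond order of 1.37, an O1-S2 bond order of 0.99 and a C7-C8 bond order of 1.44. Along the path the bonds change in one stage.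

How far have the forming and breaking bonds come? C7-S2 has covered 38% of the way to its product bond order at the transition state, and C5-O1 has covered 56% of the way to its product bond order. C5-O1 is further along than C7-S2 at the transition state. The two forming and breaking bonds have made 47% of their change in bond order on average at the transition state. The blind forecast that the transition state would be central holds: this is a central transition state.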